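`O=[C:5](O)[CH3:6].CC1CC1(O)[OH:2]`

Which bonds must be made and broken among H2, C6, O2 and C5 in `O=[C:5](O)[CH3:6].CC1CC1(O)[OH:2]>>CC1CC1(O)[O:2][C:5](=O)O.[CH4:6]`?

This step is classed by the bonds that change in it: a carbon-hydrogen bond forms, a carbon-oxygen bond forms, a carbon-carbon bond breaks and a hydrogen-oxygen bond breaks; the other members are steps that start from two molecules, taken from a public data set and computed anew, that share this pattern. The class takes in which changing bonds share an atom and leaves out all else in a structure; in size the members go up to 10 non-hydrogen atoms.

By label, H2-C6 and O2-C5 are the two bonds that form, and O2-H2 and C6-C5 are the two that break. One molecule, `O=[C:5](O)[CH3:6]`, is acetic acid. Its carboxyl carbon C5 bears a doubly bonded oxygen and a hydroxyl group, and its remaining bond runs to the methyl carbon C6, which carries three hydrogens. The other molecule, `CC1CC1(O)[OH:2]`, is a cyclopropane. One ring carbon bears two hydroxyl groups; O2 is the oxygen of one of them, and H2 is the hydrogen on O2. The neighbouring ring carbon carries a methyl group with no label, and the third ring carbon is a methylene. The two molecules exchange partners: C5 takes O2 in place of C6, and C6 takes H2 in place of C5. At the saddle point H2, C6, C5 and O2 form a ring of four atoms. The product `CC1CC1(O)[O:2][C:5](=O)O` is a half ester of carbonic acid on the ring carbon: C5 now bears O2, its doubly bonded oxygen and its hydroxyl group, and O2 links C5 to the ring. The other product, `[CH4:6]`, is methane, with H2 as the fourth hydrogen on C6.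

One level throughout, B3LYP-D3(BJ)/def2-SVP, gas phase, geometries and harmonic frequencies included; in this class two molecules meet at the saddle point; each barrier is taken from the separated molecules. No vibration is ever at rest; what all of them keep at absolute zero is the zero-point energy, and its change enters the barrier. This step has an electronic barrier of 70.8 kcal/mol; with zero-point energy it stands at 67.4 kcal/mol: a correction of -3.4 kcal/mol. The class is counted over 66 steps: their median correction is -3.2 kcal/mol, and four in five of them fall between -4.1 kcal/mol and -1.3 kcal/mol; the step told here lies inside that range. A margin of 1.9 kcal/mol around the electronic barrier less 3.2 kcal/mol took in at least four in five of these steps: keep it for a further step. Here: 67.6 kcal/mol with the median correction, 67.4 kcal/mol by the calculation: 0.2 kcal/mol apart, inside the margin.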